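`[S:5]([C@@H](C)C(=O)Nc1c(Cl)cc(C(N)=O)cc1)[c:2]1[n:1]([c:9]2c(cnc([n:4]2)Cl)n1)-[c:8]1[cH:7]ccc2ccc[cH:3][c:10]12`

The part that moves is the N1-C8 bond, which ties N1 of a fused heterocycle to C8 of a naphthalene unit: `[S:5]([C@@H](C)C(=O)Nc1c(Cl)cc(C(N)=O)cc1)[c:2]1[n:1]([c:9]2c(cnc([n:4]2)Cl)n1)-[c:8]1[cH:7]ccc2ccc[cH:3][c:10]12` Geometries and energies come from OrbMol v2, a neural network potential. The imidazole ring holding N1 is fused to a pyrimidine ring that carries chlorine, and the sulfur S5 carries a propanamide chain ending in a chlorinated benzene ring with a primary amide. Of the four atoms beside the axis, C9 belongs to a fused ring, C2 bears a sulfur substituent, C7 bears a hydrogen and C10 belongs to a fused ring. The step is the passage of two linked aromatic rings through one plane. Going through the plane brings C2 past C7 and C9 past C10. Only this passage was computed, not the one that brings C2 past C10.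

The forecaster reasoned that the ring systems could not lie in one plane at rest, and it placed the start somewhat off perpendicular, with the side chain and weak contacts breaking the symmetry. It judged that twisting cost little conjugation, because the lone pair of N1 belonged to the aromatic ring containing it, and that steric relief therefore dominated. In the passage through the plane, it saw S5 forced past the small H7 while N4 met H3, a tight contact that it took to be partly favourable, almost a weak hydrogen bond. It considered this the easier of the passages, as the alternative pressed sulfur against the peri hydrogen. The main cost, in its view, lay in the clash of S5 with H7 and the crowding of the peri region. It counted on the splayed exterior angles of the ring holding N1, bending at C8, in-plane shearing and puckering of the naphthalene to relieve part of this, and on the thioether chain turning aside. On that reasoning it committed to a fairly high barrier.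

The potential approximates ωB97M-V/def2-TZVPD. The angle between the two ring planes moves from about 85° through 5° at the saddle point to about 80°. The dihedral angle C2-N1-C8-C10 is 171° in the transition structure. The atoms around the moving bond give these distances and angles. Where C2 passes C7, the nearest approach is S5···H7 at 2.16 Å. Where C9 passes C10, N4···H3 closes to 2.09 Å at the transition state. N1-C8 measures 1.45 Å in the transition state, against 1.43 Å in the first minimum and 1.43 Å in the second minimum. The angle C9-N1-C8 is 127° in the first minimum, 131° in the transition structure and 128° in the second minimum. The zero is the first minimum, with gas-phase electronic energy. The energy profile contains a climb of 30.1 kcal/mol to the saddle point, alongside 27.3 kcal/mol for the reverse step. The path began from one starting conformer. The second minimum sits 2.8 kcal/mol above the first. On the barrier the forecaster offered 18.0 kcal/mol, which is 12.1 kcal/mol too low. For the twist at the start the forecast stood at 80°, about 5° too narrow.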